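Two bonds have to be made in `COC(=O)[N:4]=[N+:5]=[N-:9].CCOC[C:8]#[CH:6]>>CCOC[c:8]1[n:9][n:5][n:4](C(=O)OC)[cH:6]1`: N4-C6 and N9-C8. The drawing breaks none. Read the atoms off the structures. In the azide `COC(=O)[N:4]=[N+:5]=[N-:9]`, N4 carries the methoxycarbonyl group, N5 bears the formal positive charge and N9, at the end of the chain, the formal negative one. In the alkyne `[CH:6]#[C:8]COCC`, C6 is the terminal carbon with its hydrogen and C8 carries the ethoxymethyl group. The product `CCOC[c:8]1[cH:6][n:4](C(=O)OC)[n:5][n:9]1` holds a five-membered ring of three nitrogens and two carbons. C6-C8 and N5-N9 are ring bonds in that product.

As drawn, from left to right, this step is a 1,3-dipolar cycloaddition of an azide to an alkyne.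

What still has to be known? How high is the barrier of this step? And is the barrier one number, or does one saddle point carry several, according to what is counted and how?

A height needs a convention: the level is ωB97M-V/def2-TZVP//B3LYP-D3(BJ)/def2-SVP in the gas phase, the energies are given in electronic energy and a barrier is counted from the separated molecules, unless something else is named. Under that convention the step has a barrier that comes to 20.5 kcal/mol in electronic energy above the separated molecules at ωB97M-V/def2-TZVP//B3LYP-D3(BJ)/def2-SVP in the gas phase.

A sceptic asks next what that figure owes to the method. Does it stay put when the method is changed and the structures are held still? Across the methods on hand, one set of structures, the saddle point and the minima on both sides as optimised at B3LYP-D3(BJ)/def2-SVP, gives a barrier in electronic energy above the separated molecules in the gas phase of 13.5 kcal/mol at B3LYP-D3(BJ)/def2-SVP, 17.5 kcal/mol at B3LYP-D3(BJ)/def2-TZVP, 20.4 kcal/mol at M06-2X/6-311+G(d,p), 18.2 kcal/mol at M06-2X/6-31G(d) and 20.5 kcal/mol at ωB97M-V/def2-TZVP.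

Each of those values can be held against the level that made the geometries. Begin inside one functional: going from B3LYP-D3(BJ)/def2-SVP to B3LYP-D3(BJ)/def2-TZVP//B3LYP-D3(BJ)/def2-SVP, in electronic energy in the gas phase, raises the barrier, counted from the separated molecules, by 4.0 kcal/mol. Then swap the functional: going from B3LYP-D3(BJ)/def2-SVP to M06-2X/6-31G(d)//B3LYP-D3(BJ)/def2-SVP, in electronic energy in the gas phase, raises the barrier, counted from the separated molecules, by 4.7 kcal/mol. Keep that functional and take the other basis set: going from B3LYP-D3(BJ)/def2-SVP to M06-2X/6-311+G(d,p)//B3LYP-D3(BJ)/def2-SVP, in electronic energy in the gas phase, raises the barrier, counted from the separated molecules, by 6.9 kcal/mol.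

One question on the number remains: what does a surrounding continuum do to it? Two models of one solvent come in turn. At B3LYP-D3(BJ)/def2-SVP, in electronic energy, a conductor-like polarizable continuum model of acetonitrile in place of the gas phase raises the barrier, counted from the separated molecules, by 2.0 kcal/mol. With the second model, at B3LYP-D3(BJ)/def2-SVP, in electronic energy, the SMD (solvation model based on density) continuum model of acetonitrile in place of the gas phase moves the barrier, counted from the separated molecules, by 0.7 kcal/mol: the two values count as about the same. A second solvent gets the same two treatments. At B3LYP-D3(BJ)/def2-SVP, in electronic energy, a conductor-like polarizable continuum model of toluene in place of the gas phase raises the barrier, counted from the separated molecules, by 1.2 kcal/mol. The remaining comparison completes the set: at B3LYP-D3(BJ)/def2-SVP, in electronic energy, the SMD (solvation model based on density) continuum model of toluene in place of the gas phase moves the barrier, counted from the separated molecules, by 0.3 kcal/mol: the two values count as about the same.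

Where does the step lead, once the ring is closed? The path ends with a reaction energy that comes to -59.4 kcal/mol in electronic energy between the minima at the two ends of the path at B3LYP-D3(BJ)/def2-SVP in the gas phase. The step has a reaction energy that comes to -60.6 kcal/mol in electronic energy between the minima at the two ends of the path at ωB97M-V/def2-TZVP//B3LYP-D3(BJ)/def2-SVP in the gas phase.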